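`CCOC(=O)c1cc[c:9]([O:1][C:2](OC)=[S:7])cc1`

The bonds that have to be made and broken sit at the ring carbon C9 in `CCOC(=O)c1cc[c:9]([O:1][C:2](OC)=[S:7])cc1>>CCOC(=O)c1cc[c:9]([S:7][C:2](OC)=[O:1])cc1`: C9-S7 forms and C9-O1 breaks. Around C2 the drawing changes as well: C2-S7 drops to a single bond and O1-C2 rises to a double bond. The ethyl ester group stands para to C9 and the methoxy group stays on C2, and both are drawn alike on the two sides. The step drawn here, read from left to right, is a 1,3 shift of an aryl group from oxygen to sulfur in O-aryl thiono compounds.

Before I plan anything around this step, I want one number from it: how high is the barrier? And when a colleague quotes that number, what exactly is being quoted: which kind of energy, and counted from which starting point? Where does the step end up?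

What follows is electronic energy at ωB97M-V/def2-TZVP on geometries from B3LYP-D3(BJ)/def2-SVP in the gas phase, with each barrier counted from the reactant at its lowest located minimum, wherever nothing else is named. On that footing the step comes with a barrier of 43.4 kcal/mol in electronic energy above the reactant at its lowest located minimum at ωB97M-V/def2-TZVP//B3LYP-D3(BJ)/def2-SVP in the gas phase. That is the bare figure, and the other kinds of energy belong to the same saddle point, so I take them in turn.

Zero-point energy comes in, and the step now carries a barrier of 41.7 kcal/mol in electronic energy with zero-point energy above the reactant at its lowest located minimum at ωB97M-V/def2-TZVP//B3LYP-D3(BJ)/def2-SVP in the gas phase. The enthalpy of activation is the heat that has to go in to bring the reactant up to the saddle point at constant pressure. That quantity comes out as a barrier of 41.6 kcal/mol in enthalpy above the reactant at its lowest located minimum at ωB97M-V/def2-TZVP//B3LYP-D3(BJ)/def2-SVP in the gas phase. For free energy the calculation gives a barrier of 42.9 kcal/mol in free energy (harmonic, 1 atm) above the reactant at its lowest located minimum at ωB97M-V/def2-TZVP//B3LYP-D3(BJ)/def2-SVP in the gas phase. The treatment of low modes is a further choice, and it brings a barrier of 42.1 kcal/mol in free energy (low modes after Grimme, 1 atm) above the reactant at its lowest located minimum at ωB97M-V/def2-TZVP//B3LYP-D3(BJ)/def2-SVP in the gas phase. The standard state is the last choice, and here the step carries a barrier of 42.9 kcal/mol in free energy (harmonic, 1 M) above the reactant at its lowest located minimum at ωB97M-V/def2-TZVP//B3LYP-D3(BJ)/def2-SVP in the gas phase. Beside it stands a barrier of 42.1 kcal/mol in free energy (low modes after Grimme, 1 M) above the reactant at its lowest located minimum at ωB97M-V/def2-TZVP//B3LYP-D3(BJ)/def2-SVP in the gas phase.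

Where does the count start? Every figure so far shares the zero named at the outset. The path offers a second starting point, and from that one the step has a barrier of 39.4 kcal/mol in electronic energy above the minimum at the reactant end of the path at ωB97M-V/def2-TZVP//B3LYP-D3(BJ)/def2-SVP in the gas phase.

What remains is where the step leads. The step shows a reaction energy of -16.4 kcal/mol in electronic energy between the minima at the two ends of the path at B3LYP-D3(BJ)/def2-SVP in the gas phase. The path ends with a reaction energy of -18.2 kcal/mol in electronic energy between the minima at the two ends of the path at ωB97M-V/def2-TZVP//B3LYP-D3(BJ)/def2-SVP in the gas phase.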